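`CC[C@@H:6]([CH2:1]C(F)(F)F)[N+:8](C)(C)[O-:5]`

On the left of the drawing, N8 bears a formal positive charge and carries two methyl groups, the formally negative O5 and C6. C6 also holds an ethyl group, and its neighbour C1 holds the trifluoromethyl group and H1. The step as drawn is `CC[C@@H:6]([CH2:1]C(F)(F)F)[N+:8](C)(C)[O-:5]>>CC/[CH:6]=[CH:1]\C(F)(F)F.C[N:8](C)[OH:5]`. The step drawn here, read from left to right, is a Cope elimination. Comparing the two sides, H1-O5 forms, H1-C1 and C6-N8 break, and C1-C6 rises to a double bond.

The forecaster reasoned that the trifluoromethyl group would make H1 more acidic. It also reasoned that this group would stabilise the partial negative charge building at C1. That effect should pull the barrier down, while the cis arrangement of the ethyl and trifluoromethyl groups should push it slightly back up. For the overall energy, the forecaster argued that breaking C6-N8 would cost real energy. The new oxygen-hydrogen bond and the new pi bond should repay part of that cost. The forecaster concluded that the products should lie somewhat below the reactant, and it reasoned that the cis alkene and the trifluoromethyl group would reduce that gain.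

The setting, unless another is named: electronic energy, ωB97M-V/def2-TZVP//B3LYP-D3(BJ)/def2-SVP, the gas phase, with a barrier measured from the reactant at its lowest located minimum. The calculation finds a 19.0 kcal/mol barrier at ωB97M-V/def2-TZVP//B3LYP-D3(BJ)/def2-SVP in the gas phase, in electronic energy, above the reactant at its lowest located minimum. As for the height of the climb, the blind forecast of 24.0 kcal/mol for the barrier in electronic energy above the reactant at its lowest located minimum at ωB97M-V/def2-TZVP//B3LYP-D3(BJ)/def2-SVP in the gas phase lies 5.0 kcal/mol over the calculated value.

The next kind of energy brings a 15.0 kcal/mol barrier at ωB97M-V/def2-TZVP//B3LYP-D3(BJ)/def2-SVP in the gas phase, in electronic energy with zero-point energy, above the reactant at its lowest located minimum. Enthalpy comes to a 15.1 kcal/mol barrier at ωB97M-V/def2-TZVP//B3LYP-D3(BJ)/def2-SVP in the gas phase, in enthalpy, above the reactant at its lowest located minimum. The step then has a 14.7 kcal/mol barrier at ωB97M-V/def2-TZVP//B3LYP-D3(BJ)/def2-SVP in the gas phase, in free energy (harmonic, 1 atm), above the reactant at its lowest located minimum. Treating the low modes separately gives a 14.7 kcal/mol barrier at ωB97M-V/def2-TZVP//B3LYP-D3(BJ)/def2-SVP in the gas phase, in free energy (low modes after Grimme, 1 atm), above the reactant at its lowest located minimum. For dissolved species, the standard state of a free energy is the reference concentration to which every species is referred. The corresponding entry here is a 14.7 kcal/mol barrier at ωB97M-V/def2-TZVP//B3LYP-D3(BJ)/def2-SVP in the gas phase, in free energy (low modes after Grimme, 1 M), above the reactant at its lowest located minimum. On the level used for the geometries, going from electronic energy to free energy (low modes after Grimme, 1 atm) at B3LYP-D3(BJ)/def2-SVP in the gas phase lowers the barrier, counted from the reactant at its lowest located minimum, by 4.3 kcal/mol.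

Turning to the electronic method, one set of structures, the saddle point and the minima on both sides as optimised at B3LYP-D3(BJ)/def2-SVP, gives a barrier in electronic energy above the reactant at its lowest located minimum in the gas phase of 12.6 kcal/mol at B3LYP-D3(BJ)/def2-SVP, 15.4 kcal/mol at B3LYP/6-31G(d), 16.2 kcal/mol at B3LYP-D3(BJ)/6-31G(d) and 19.0 kcal/mol at ωB97M-V/def2-TZVP. Set against the geometry's own level, from B3LYP-D3(BJ)/def2-SVP to B3LYP/6-31G(d)//B3LYP-D3(BJ)/def2-SVP the barrier, counted from the reactant at its lowest located minimum, rises by 2.8 kcal/mol; both barriers are in electronic energy in the gas phase. Likewise, from B3LYP-D3(BJ)/def2-SVP to B3LYP-D3(BJ)/6-31G(d)//B3LYP-D3(BJ)/def2-SVP the barrier, counted from the reactant at its lowest located minimum, rises by 3.6 kcal/mol; both barriers are in electronic energy in the gas phase.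

The path ends with a -0.1 kcal/mol reaction energy at B3LYP-D3(BJ)/def2-SVP in the gas phase, in electronic energy, between the minima at the two ends of the path. The same ends show a 1.7 kcal/mol reaction energy at ωB97M-V/def2-TZVP//B3LYP-D3(BJ)/def2-SVP in the gas phase, in electronic energy, between the minima at the two ends of the path. The separated molecules have a 6.2 kcal/mol reaction energy at ωB97M-V/def2-TZVP//B3LYP-D3(BJ)/def2-SVP in the gas phase, in electronic energy, between the separate, relaxed molecules of the two sides. The blind forecast of -6.0 kcal/mol for the reaction energy in electronic energy between the separate, relaxed molecules of the two sides at ωB97M-V/def2-TZVP//B3LYP-D3(BJ)/def2-SVP in the gas phase lies 12.2 kcal/mol under the calculated value.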